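At the reactant end of the path stand two partners, each with its bonds as drawn: `COc1ccc([CH:8]=[N+:6]=[N-:7])cc1` and `C[C:1]#[C:2]Br`. What has to be known to begin with is what is joined to what. In the diazo compound, C8 carries a hydrogen and the benzene ring with its methoxy group, and a chain runs from C8 through N6 to the terminal N7. In the alkyne, a triple bond joins C1, which bears the methyl group, to C2, which bears the bromine.

Now the other end of the drawing: `COc1ccc([C@H:8]2[N:6]=[N:7][C:1](C)=[C:2]2Br)cc1`. Its ring has five atoms: C8, N6, N7, C1 and C2. Reading the two drawings against each other, two new bonds are required. C8-C2 forms, which joins the carbon end of the chain to the bromine-bearing carbon. N7-C1 forms, which joins the nitrogen end of the chain to the methyl-bearing carbon. C8-N6 drops to a single bond, and C2-C1 drops to a double bond.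

The step drawn here, read from left to right, is a 1,3-dipolar cycloaddition of a diazo compound to an alkyne.

A drawing settles the atoms and leaves the rest open, and a careful reader wants three things answered. How high is the barrier? Where on the path does the transition state lie? Do C8-C2 and N7-C1 change together, or one after the other?

Each answer needs a convention behind it. What follows is electronic energy at B3LYP-D3(BJ)/def2-SVP in the gas phase wherever nothing else is named, with each barrier counted from the complex of the two partners. By bond order is meant the Wiberg bond order in the IAO basis, by charge the IAO charge.

Take a point on the climb, and look at what stands between C8 and C2 and between N7 and C1. 25% into the stretch of the path in which the bonds change, the electronic energy at B3LYP-D3(BJ)/def2-SVP in the gas phase stands at 17.3 kcal/mol above the complex of the two partners; C8-C2 is 2.33 Å long (bond order 0.22), N7-C1 is 2.40 Å long (0.19).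

Next comes the summit of the profile. How high does it stand? The calculation gives a barrier in electronic energy above the complex of the two partners at B3LYP-D3(BJ)/def2-SVP in the gas phase that comes to 17.5 kcal/mol. Beside it stands a barrier in electronic energy above the complex of the two partners at ωB97M-V/def2-TZVP//B3LYP-D3(BJ)/def2-SVP in the gas phase that comes to 19.3 kcal/mol.

A height alone leaves the position open, so where on the path is that summit? The transition state lies at 29% of the stretch of the path in which the bonds change. Judged by how far the bond changes have come, the transition state is early.

That leaves the question of the two new bonds. Each gets the same test: at what point on the path has it reached the middle of its change? C8-C2 reaches half of its change at 44% of the stretch of the path in which the bonds change. N7-C1 reaches half of its change at 56% of that stretch. Is there any break in the path between those changes? Along the path the bonds change in one stage.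

What do the same two contacts look like on the other side of the summit? 76% into the stretch of the path in which the bonds change, the electronic energy at B3LYP-D3(BJ)/def2-SVP in the gas phase stands at 16.1 kcal/mol below the complex of the two partners; C8-C2 is 1.67 Å long (bond order 0.88), N7-C1 is 1.87 Å long (0.73).

Still, the point at 76% of that stretch is not the path's end: its energy stands 32.3 kcal/mol above the minimum at the product end of the path. The whole step comes out at a reaction energy in electronic energy between the minima at the two ends of the path at B3LYP-D3(BJ)/def2-SVP in the gas phase that comes to -48.4 kcal/mol.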